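The bonds to make in `[CH:1]#[N+:7][NH-:2].CC(C)(C)OC(=O)[CH:5]=[CH2:8]>>CC(C)(C)OC(=O)[C@H:5]1[CH:1]=[N:7][NH:2][CH2:8]1` are C1-C5 and N2-C8. Nothing on the drawn list breaks outright: C1-N7 drops to a double bond and C5-C8 drops to a single bond, while N7-N2 is drawn as a single bond on both sides of the arrow.

Start with the two reactants. In `[CH:1]#[N+:7][NH-:2]`, the parent nitrile imine, C1 carries one hydrogen and a triple bond to N7. N7 bears the formal plus charge, and N2, the end nitrogen, bears the formal minus charge and one hydrogen. In `[CH2:8]=[CH:5]C(=O)OC(C)(C)C`, tert-butyl acrylate, C5 is the alkene carbon that holds the ester group and C8 is the methylene end. Each end of the three-atom chain C1, N7, N2 therefore has an alkene carbon to bond with: C1 takes C5, and N2 takes C8.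

That closes a ring of five atoms in the product `CC(C)(C)OC(=O)[C@H:5]1[CH:1]=[N:7][NH:2][CH2:8]1`: going round it, we pass C5, C1, N7, N2, C8 and return to C5. The ester group stays on C5, which is bonded to C1 and is a stereocentre as drawn. C1 keeps its hydrogen and stands in a double bond to N7, N2 keeps its hydrogen, and the two formal charges are gone. C8 is now a ring methylene between N2 and C5. The tert-butyl group stays outside all of this: none of its atoms carries a label, and neither does any atom of the ester group.

C1-C5 and N2-C8 both form in the same step. The step runs through one saddle point, where the reacting atoms form a ring of five atoms, with the ester's carbonyl group s-cis to the reacting C5-C8 double bond. How high is the pass over that saddle point?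

Each number in a solvent rests on single points at the gas-phase geometries, in electronic energy at B3LYP-D3(BJ)/def2-SVP, and is set against the gas phase; the barrier is counted from the complex of the two partners; up to 0.5 kcal/mol counts as about the same. The calculation gives this step a barrier of 9.3 kcal/mol in the gas phase. With the conductor-like model, acetonitrile lowers the barrier by 0.7 kcal/mol; toluene lowers it by 0.4 kcal/mol: the second counts as about the same as in the gas phase. With SMD, acetonitrile lowers the barrier by 0.8 kcal/mol; toluene lowers it by 0.6 kcal/mol. The conductor-like model and SMD lie within 0.5 kcal/mol of each other in the barrier, for each solvent. Charges are IAO charges. The labelled atoms are the carbon C1, the central nitrogen N7 and the end nitrogen N2 of the nitrile imine, along with the alkene carbons C5 and C8 of the ester; at them C1-C5 and N2-C8 form, C1-N7 drops to a double bond, C5-C8 drops to a single bond, and N7-N2 is drawn single on both sides. Signs aside, the labelled atoms bear 0.23 e less charge at the transition state than at the reactant end of the path. In every 100 steps computed alike whose labelled atoms bear over 0.10 e less charge, signs aside, at the transition state, acetonitrile in the conductor-like model lowers the barrier in 31, raises it in 33 and leaves it about the same in 36: this step belongs to the 31 with the lower barrier; in SMD acetonitrile lowers this step's barrier.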